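Start with what sits on the reacting atoms in `Fc1ccc(/[CH:4]=[S+:2]/[O-:1])cc1`. C4 carries one hydrogen and a fluorophenyl ring, with the fluorine para to C4. C4 is double-bonded to S2, and S2, with its formal plus charge, is bonded to O1, with its formal minus charge. The three atoms C4, S2 and O1 form a chain, with carbon at one end and oxygen at the other. The other partner is `CS[CH:5]=[CH2:7]`. Here C5 carries one hydrogen and a methylthio group, and C7 is the methylene end of the double bond between them.

The step as drawn is `Fc1ccc(/[CH:4]=[S+:2]/[O-:1])cc1.CS[CH:5]=[CH2:7]>>CS[C@@H:5]1[O:1][S:2][C@@H:4](c2ccc(F)cc2)[CH2:7]1`. The step drawn here, read from left to right, is a 1,3-dipolar cycloaddition of a sulfine (a thiocarbonyl oxide) to an alkene.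

Two bonds form, C4-C7 and O1-C5. C4 ends up on the methylene carbon, and O1 on the carbon that bears the methylthio group. C4-S2 and C7-C5 each drop to a single bond. The product `CS[C@@H:5]1[O:1][S:2][C@@H:4](c2ccc(F)cc2)[CH2:7]1` has a five-membered ring. Its ring atoms run O1, S2, C4, C7, C5, with the methylthio group on C5 and the fluorophenyl ring on C4. The transition state in this calculation is the exo one.

For the numbers from here on, energies are given in electronic energy at B3LYP-D3(BJ)/def2-SVP in the gas phase, unless something else is named, and a barrier is counted from the complex of the two partners. By bond order is meant the Wiberg bond order in the IAO basis.

Start with the distances from C4 to C7 and from O1 to C5. In the calculation, at 1% of the stretch of the path in which the bonds change the electronic energy at B3LYP-D3(BJ)/def2-SVP in the gas phase is 6.5 kcal/mol above the complex of the two partners, with C4-C7 at 2.65 Å (bond order 0.07), O1-C5 at 2.74 Å (0.04).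

Where on the path does the transition state lie? The transition state comes at 39% of the stretch of the path in which the bonds change. Judged by how far the bond changes have come, the transition state is early.

How high is the climb to it? The climb comes out as a barrier of 13.8 kcal/mol in electronic energy above the complex of the two partners at B3LYP-D3(BJ)/def2-SVP in the gas phase. Beside it stands a barrier of 18.8 kcal/mol in electronic energy above the complex of the two partners at ωB97M-V/def2-TZVP//B3LYP-D3(BJ)/def2-SVP in the gas phase.

Which of C4-C7 and O1-C5 has come further at that transition state? C4-C7 is further along than O1-C5 at the transition state.

And do the two new bonds change together or one after the other? Along the path C4-C7 changes before O1-C5. In numbers, C4-C7 reaches half of its change at 40% of the stretch of the path in which the bonds change, and O1-C5 reaches half of its change at 66% of that stretch. Along the path the bonds change in one stage.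

Now look again at C4-C7 and O1-C5. In the computed path, at 99% of the stretch of the path in which the bonds change the electronic energy at B3LYP-D3(BJ)/def2-SVP in the gas phase is 24.3 kcal/mol below the complex of the two partners, with C4-C7 at 1.54 Å (bond order 0.98), O1-C5 at 1.55 Å (0.88).

The point at 99% of that stretch is not the path's end: its energy stands 7.9 kcal/mol above the minimum at the product end of the path. The whole step has a -32.2 kcal/mol reaction energy in electronic energy between the minima at the two ends of the path at B3LYP-D3(BJ)/def2-SVP in the gas phase.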